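`N#C[C:5]([CH:9]=[CH2:8])=[CH2:4].C=C[CH:2]=[O:1]>>C=C[C@@H:2]1[CH2:4][C:5](C#N)=[CH:9][CH2:8][O:1]1`

`c1ccc([C:5]([CH:9]=[CH2:8])=[CH2:4])cc1.C=C[CH:2]=[O:1]>>C=C[C@@H:2]1[CH2:4][C:5](c2ccccc2)=[CH:9][CH2:8][O:1]1`

Read from left to right, both reactions drawn here are of one class: each is a hetero-Diels-Alder reaction of a diene with a heterodienophile.

The two structures differ at one place: the group on C5 of the diene is a cyano group in the cyano member and a phenyl group in the phenyl member. Every other atom of the two reactions is drawn alike. In each, the diene is a butadiene with that group on an inner carbon; its chain runs C4, C5, C9, C8, with C4-C5 and C9-C8 drawn double and C5-C9 drawn single. The heterodienophile in both members is acrolein, an aldehyde whose carbonyl carbon C2 is double-bonded to O1 and carries a vinyl group. Two bonds form, C4-C2 and C8-O1, and no bond breaks. C2-O1 drops to a single bond, C4-C5 drops to a single bond, C9-C8 drops to a single bond, and C5-C9 rises to a double bond. The changed group stands on C5, which forms no new bond and is next to C4, one end of the new C4-C2 bond. Each product is a ring of six atoms, O1, C2, C4, C5, C9 and C8, with the vinyl group on C2 and the cyano or phenyl group on C5, at the double bond C5-C9.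

Either member's barrier starts from the separated molecules; at 1.0 kcal/mol or less a gap counts as too close to call; each structure is the one optimised at B3LYP-D3(BJ)/def2-SVP, whatever the level of its energy; the numbers compared are electronic energies in the gas phase.

The barriers at B3LYP/def2-SVP are 29.6 kcal/mol for the cyano member and 27.4 kcal/mol for the phenyl member, a gap of 2.2 kcal/mol with the phenyl member as the lower.

At B3LYP-D3(BJ)/def2-SVP the calculation gives 22.2 kcal/mol for the cyano member and 19.5 kcal/mol for the phenyl member; the gap is 2.7 kcal/mol, and the lower barrier is the phenyl member's.

The change from B3LYP/def2-SVP to B3LYP-D3(BJ)/def2-SVP moves the cyano member's barrier by -7.4 kcal/mol and the phenyl member's by -7.9 kcal/mol; with its sign, as the phenyl member's barrier less the cyano member's, the gap reads -2.2 kcal/mol and then -2.7 kcal/mol: a move of 0.5 kcal/mol.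

Among 509 counted pairs that 516 reactions of the class form, the median size of a barrier's move is 7.2 kcal/mol, that of a gap's move 0.3 kcal/mol; 0.8 kcal/mol or less holds for eight of ten gaps; counted over the 349 pairs whose gap is called at B3LYP/def2-SVP: the same order at B3LYP-D3(BJ)/def2-SVP in 322, the other order in 2, too close to call in 25; this pair is among those counted.

Turning to a further pair of the class, the gap at B3LYP-D3(BJ)/def2-SVP is estimated as the gap at B3LYP/def2-SVP, plus or minus 0.8 kcal/mol in eight cases of ten; a single barrier is another matter: its median move, 7.2 kcal/mol, is at least twice the gap's, 0.3 kcal/mol; these numbers are on the change of level alone, not on how true either level is.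

Here the gap moves by 0.5 kcal/mol and so lies within the 0.8 kcal/mol that eight of ten keep; and the order stands: the lower barrier is the phenyl member's at B3LYP/def2-SVP and at B3LYP-D3(BJ)/def2-SVP.

How often such an estimate holds was counted on some computed cases of the class; for further cases it may hold less often.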